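Which bonds does the step `C(CC[CH:2]=[CH2:1])C/[CH:4]=[CH:5]/[CH:6]=[CH2:7]>>C1CC[C@@H:2]2[C@H:4](C1)[CH:5]=[CH:6][CH2:7][CH2:1]2` make and break, and what sits at its reacting atoms?

As drawn, from left to right, this step is an intramolecular Diels-Alder reaction.

Two bonds have to be made, C7-C1 and C4-C2, and no pair of bonded atoms comes apart. C7-C6, C5-C4 and C1-C2 each drop to a single bond, and C6-C5 rises to a double bond. The reactant is an open chain of ten carbons, all of its atoms carbon and hydrogen. One end of the chain is a conjugated diene running from C4 to C7, with the double bond between C4 and C5 drawn trans. Four methylene groups link C4 to C2, and C2 carries the terminal double bond to C1. C7 and C1 are methylene ends with two hydrogens each, while C4 and C2 each hold one hydrogen and one end of the tether. The product is a bicycle of two six-membered rings that share C4 and C2. One ring runs through C1, C2, C4, C5, C6 and C7 and holds the only double bond of the molecule. The other ring consists of C2, C4 and the four methylene groups of the tether.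

Electronic energies in the gas phase are used throughout; one set of geometries, optimised at B3LYP-D3(BJ)/def2-SVP, serves both levels; reaction energies are differences between the reactant and the product, each at its lowest located minimum.

For this step the calculation gives a reaction energy of -34.5 kcal/mol at B3LYP/def2-SVP and of -40.9 kcal/mol at B3LYP-D3(BJ)/def2-SVP, a shift of -6.4 kcal/mol.

For this class (360 counted steps), the shift has a median of -5.7 kcal/mol, eight of ten from -7.7 kcal/mol to -2.5 kcal/mol; among those counted, this step lies inside that span.

For a further step in this class, the estimate of the reaction energy at B3LYP-D3(BJ)/def2-SVP is the value at B3LYP/def2-SVP less 5.7 kcal/mol, give or take 3.2 kcal/mol (how far the span above reaches from its median); that margin is on the change of level alone.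

Worked on this step, -34.5 kcal/mol less 5.7 kcal/mol makes -40.2 kcal/mol; at B3LYP-D3(BJ)/def2-SVP the calculation gives -40.9 kcal/mol; 0.7 kcal/mol apart, inside the margin.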